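Three groups mark the reacting atoms of the beta-lactam `C[N:9]1[C:4](=O)[CH2:3][C@@H:1]1c1ccoc1`: a methyl group on the ring nitrogen N9, a carbonyl oxygen on C4, and a furan ring on C1. C3 is a methylene carbon, and C1 bears one hydrogen and is the single stereocentre as drawn. The whole reaction reads `C[N:9]1[C:4](=O)[CH2:3][C@@H:1]1c1ccoc1>>C[N:9]=[C:4]=O.c1cc([CH:1]=[CH2:3])co1`. The step drawn here, read from left to right, is a [2+2] cycloreversion of a beta-lactam to an alkene and an isocyanate.

The four-membered ring consists of N9, C4, C3 and C1. Two of its bonds break, and they stand opposite each other. C3-C4 is the bond from the methylene carbon to the carbonyl carbon, and it breaks. C1-N9 is the bond from the furan-bearing carbon to the nitrogen, and it breaks as well. No bond forms between atoms that were apart in the beta-lactam. The two remaining ring bonds are single as drawn on the left, and each rises to a double bond on the right: C3-C1 and N9-C4. The product side holds two molecules. One is methyl isocyanate, `C[N:9]=[C:4]=O`, in which C4 is doubly bonded to both N9 and its oxygen. The other is the vinyl-substituted furan `c1cc([CH:1]=[CH2:3])co1`, a terminal alkene with C3 as its methylene end and C1 as the carbon attached to the furan ring. With a double bond at C1, the stereocentre of the beta-lactam is gone.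

Geometries, harmonic frequencies and energies are all computed at B3LYP-D3(BJ)/def2-SVP in the gas phase; throughout this class one molecule becomes two; both reaction energies are taken between the separate, relaxed molecules of the two sides, the reactant side's energy being taken off the product side's; 298.15 K, every species an ideal gas at 1 atm. For this step the calculation gives a reaction energy of 16.7 kcal/mol in electronic energy and of 0.0 kcal/mol in free energy: its correction is -16.7 kcal/mol. -14.2 kcal/mol is the entropy term by itself: splitting one molecule into two trades vibration for translation and rotation; the remaining -2.5 kcal/mol of the correction comes from zero-point energy and thermal enthalpy. Over all 8,144 computed steps in which one molecule becomes two, whatever their class, none larger than 24 non-hydrogen atoms, the corrections centre on a median of -15.1 kcal/mol, with four in five between -17.1 kcal/mol and -13.3 kcal/mol; a step of an unknown class can go by this: take 15.1 kcal/mol off its electronic reaction energy, give or take 2.0 kcal/mol. That margin comes from the steps counted, most of which lose a small molecule, and does not hold for every class: many steps that split a molecule take off about 18 kcal/mol. In this one class 46 steps are counted: median correction -16.8 kcal/mol, four fifths of them between -17.9 kcal/mol and -16.2 kcal/mol; this step lies inside that range. Knowing the class sharpens the estimate: take 16.8 kcal/mol off the electronic reaction energy of a further step to reach the one in free energy, margin 1.1 kcal/mol (how far that range reaches from its median); what the margin covers is the correction's spread, not the error of a reaction energy. For this step the count of molecules alone leads to 1.6 kcal/mol, the calculation to 0.0 kcal/mol: a gap of 1.6 kcal/mol, inside the count's margin of 2.0 kcal/mol. By the class's median, 16.7 kcal/mol less 16.8 kcal/mol, the estimate for this step is -0.1 kcal/mol: a gap of 0.1 kcal/mol to the computed 0.0 kcal/mol, inside the class's margin of 1.1 kcal/mol; on this step the class's rule is the closer of the two.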